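Question: in the step `N[O:5][C:2](=O)O[CH2:1][CH3:6]>>O=[C:2]1O[CH2:1]1.N[O:5][CH3:6]`, which bonds change, how far has each come at the saddle point, and how high is the barrier?

The reactant `[CH3:6][CH2:1]O[C:2](=O)[O:5]N` is built around the carbonyl carbon C2, which carries three oxygen atoms: the doubly bonded one, the oxygen of the ethoxy group, and O5, which in turn bears an amino group. The ethoxy oxygen holds the methylene carbon C1, and C1 holds the methyl carbon C6. On the product side stand two molecules, `O=[C:2]1[CH2:1]O1` and `[CH3:6][O:5]N`. In the first of them C1, C2 and the former ethoxy oxygen make a ring of three atoms with the carbonyl group kept on C2. In the second the methyl carbon sits on O5, whose amino group is unchanged. Four bonds must therefore change. C1-C2 forms and C6-O5 forms. C1-C6 breaks and C2-O5 breaks. The reacting atoms C1, C2, O5 and C6 form a ring of four atoms at the transition state.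

What would one expect from the structures alone? The forecaster reasoned that a methyl group is a poor migrating group and that the carbon-carbon bond to be given up is strong. It reasoned that a four-membered array with a small-ring lactone as product should make the barrier very high. For the geometry, the forecaster thought that the new carbon-carbon bond to the carbonyl carbon would still be long. The forecaster judged that oxygen would be the better partner for the migrating methyl group, so the new carbon-oxygen bond was expected to be the shorter of the two forming bonds and the one further along.

Now the saddle point itself. The calculation places C1-C2 at 1.63 Å at the transition state and C6-O5 at 2.14 Å. On the ring-closing bond: the forecast of 2.10 Å for C1-C2 is 0.47 Å longer than the calculated value. On the bond to the methyl carbon: the forecast of 2.00 Å for C6-O5 is 0.14 Å shorter than the calculated value and counts as a hit. The two breaking bonds appear in the calculated geometry as C1-C6 at 2.47 Å and C2-O5 at 1.56 Å.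

Lengths of different kinds of bond are hard to set side by side, and bond orders serve here; the charges are IAO charges and the bond orders are of Wiberg's kind, in the IAO basis, at B3LYP-D3(BJ)/def2-SVP on the data set's geometries. For the forming pair the calculation gives this result: the bond order of C1-C2 at the transition state, 0.62, is larger than that of C6-O5, 0.32. For the breaking pair, the bond order of C2-O5 at the transition state, 0.67, is larger than that of C1-C6, 0.25. Expressed as shares of each bond's own change, C1-C2 stands at 67% of its change in bond order at the transition state, and C6-O5 stands at 32% of its change in bond order. On the two forming bonds: the blind forecast that C6-O5 would be further along than C1-C2 at the transition state does not hold: C1-C2 is further along than C6-O5 at the transition state. Among the breaking bonds, C1-C6 stands at 76% of its change in bond order at the transition state, and C2-O5 stands at 34% of its change in bond order. The two bonds at O5 can be set against each other directly: C2-O5 and C6-O5 are about equally far along at the transition state. Over the whole set, on average the four forming and breaking bonds stand at 52% of their change in bond order at the transition state, and the saddle point is central.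

How is the charge spread over the four-membered ring? The calculation finds C2 with a charge of 0.58 e at the transition state and O5 with a charge of -0.30 e. The two carbon atoms of the former ethyl group come out as C1 with a charge of -0.18 e and C6 with a charge of -0.20 e.

What remains is the energy. A word on conventions: unless something else is named, an energy here is an electronic energy at B3LYP-D3/TZVP in the gas phase, and a barrier is counted from the reactant as the data set optimised it on its own. The RGD1 data set gives the energies, at B3LYP-D3/TZVP; ours, on the set's geometries, are the bond orders and charges, at B3LYP-D3(BJ)/def2-SVP; the set assigned the saddle point to this reaction with a trained classifier, and it reports no path followed from it at a DFT level. For the forward step the calculation gives a barrier of 137.9 kcal/mol in electronic energy at B3LYP-D3/TZVP in the gas phase (above the reactant as the data set optimised it on its own). On the height of the barrier: the blind forecast of 85.0 kcal/mol for the barrier in electronic energy at B3LYP-D3/TZVP in the gas phase (above the reactant as the data set optimised it on its own) lies 52.9 kcal/mol under the calculated value. Comparing the two sides, the calculation gives a 59.2 kcal/mol reaction energy in electronic energy at B3LYP-D3/TZVP in the gas phase (between the molecules of the two sides, each as the data set optimised it on its own). For the way back, from the lactone and the methoxyamine, the calculation gives a reverse barrier in electronic energy at B3LYP-D3/TZVP in the gas phase (above the separate products, each as the data set optimised it on its own) that comes to 78.7 kcal/mol.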